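`Cl[C:8]1=[CH:5][CH:7]=[CH:6]C1.CO/[CH:1]=[CH:3]/C=O`

Two bonds have to be made: C8-C3 forms and C6-C1 forms. Inside the diene `Cl[C:8]1=[CH:5][CH:7]=[CH:6]C1`, C8-C5 drops to a single bond and C7-C6 drops to a single bond, while C5-C7 rises to a double bond. In the partner `CO/[CH:1]=[CH:3]/C=O`, C3-C1 drops to a single bond. C8 carries the chlorine atom, C1 the methoxy group and C3 the aldehyde group. The product is `CO[C@H]1[C@@H]2C=C[C@@](Cl)(C2)[C@@H]1C=O`, and the whole change, with labels, is `Cl[C:8]1=[CH:5][CH:7]=[CH:6]C1.CO/[CH:1]=[CH:3]/C=O>>CO[C@H:1]1[C@H:6]2C[C@:8](Cl)([CH:5]=[CH:7]2)[C@@H:3]1C=O`.

At the saddle point the reacting atoms form a ring of six atoms, in the endo arrangement, with the diene s-cis. How high does this one saddle point stand, and does the answer depend on how the question is put?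

An energy needs a convention, and it is this one: unless something else is named, an energy here is an electronic energy at ωB97M-V/def2-TZVP on geometries from B3LYP-D3(BJ)/def2-SVP in the gas phase, and a barrier is counted from the separated molecules.

How high is the climb under that convention? For this saddle point the calculation gives a 19.2 kcal/mol barrier in electronic energy above the separated molecules at ωB97M-V/def2-TZVP//B3LYP-D3(BJ)/def2-SVP in the gas phase.

From where else can the count begin? The two molecules form a complex on their way to the saddle point, and that complex is a starting point of its own. Counted from there, the same saddle point has a 22.0 kcal/mol barrier in electronic energy above the complex of the two partners at ωB97M-V/def2-TZVP//B3LYP-D3(BJ)/def2-SVP in the gas phase.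

How wide apart do the two zeros lie at the level that supplied the geometries? There, counted from the complex of the two partners the barrier in electronic energy at B3LYP-D3(BJ)/def2-SVP in the gas phase is 5.5 kcal/mol higher than counted from the separated molecules. One caution: in a basis of this size each partner borrows the other's basis functions once the two are close, which lowers the complex and the transition state by a few kcal/mol against the separated molecules (basis-set superposition).

What do other levels make of the same geometries? Side by side, keeping the structures of the saddle point and of the minima on both sides as B3LYP-D3(BJ)/def2-SVP gave them, the barrier in electronic energy above the separated molecules in the gas phase is 12.8 kcal/mol at B3LYP-D3(BJ)/def2-SVP, 12.9 kcal/mol at B3LYP-D3(BJ)/6-31G(d), 19.5 kcal/mol at M06-2X/def2-TZVP, 10.4 kcal/mol at PBE0-D3(BJ)/def2-SVP and 19.2 kcal/mol at ωB97M-V/def2-TZVP.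

What is each shift against the geometry's own level? For the other double-zeta basis, set against B3LYP-D3(BJ)/def2-SVP, B3LYP-D3(BJ)/6-31G(d)//B3LYP-D3(BJ)/def2-SVP moves the barrier, counted from the separated molecules, by 0.1 kcal/mol, which counts as about the same, both in electronic energy in the gas phase. With the functional exchanged, set against B3LYP-D3(BJ)/def2-SVP, PBE0-D3(BJ)/def2-SVP//B3LYP-D3(BJ)/def2-SVP lowers the barrier, counted from the separated molecules, by 2.4 kcal/mol, both in electronic energy in the gas phase. For the third, set against B3LYP-D3(BJ)/def2-SVP, M06-2X/def2-TZVP//B3LYP-D3(BJ)/def2-SVP raises the barrier, counted from the separated molecules, by 6.7 kcal/mol, both in electronic energy in the gas phase.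

What does a surrounding medium do to the count from the separated molecules? For toluene, going from the gas phase to the SMD (solvation model based on density) continuum model of toluene at B3LYP-D3(BJ)/def2-SVP, in electronic energy, raises the barrier, counted from the separated molecules, by 2.0 kcal/mol. For acetonitrile in the same kind of model, going from the gas phase to the SMD (solvation model based on density) continuum model of acetonitrile at B3LYP-D3(BJ)/def2-SVP, in electronic energy, raises the barrier, counted from the separated molecules, by 2.4 kcal/mol. In the other continuum model of acetonitrile, going from the gas phase to a conductor-like polarizable continuum model of acetonitrile at B3LYP-D3(BJ)/def2-SVP, in electronic energy, raises the barrier, counted from the separated molecules, by 1.8 kcal/mol.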